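The bonds to be made and broken here are read from the reaction as drawn, `C/[CH:3]=[N+:7](/C)[O-:6].FC(F)(F)[CH:1]=[O:4]>>C[C@H:3]1[N:7](C)[O:6][C@@H:1](C(F)(F)F)[O:4]1`. As drawn, from left to right, this step is a 1,3-dipolar cycloaddition of a nitrone to a carbonyl group. On the left stand two molecules. The nitrone has C3 doubly bonded to N7, and N7 singly bonded to O6; N7 bears the formal positive charge and O6 the formal negative one. C3 carries a methyl group and a hydrogen, and N7 carries a second methyl group. The partner is an aldehyde: C1 is doubly bonded to O4 and carries a hydrogen and the trifluoromethyl group. On the right stands one neutral molecule with a five-membered ring of two carbons, two oxygens and one nitrogen. Its ring runs from C3 through N7, O6, C1 and O4 back to C3. Two bonds form, C3-O4 and O6-C1. C3-N7 drops to a single bond, and O4-C1 drops to a single bond. No atom leaves: the product holds every atom of both molecules, and no pair of bonded atoms is parted. The formal charges on N7 and O6 are gone in the product. C3 and C1 are both stereocentres there, each with its configuration drawn. The energies are electronic, in the gas phase; only the level of the energy changes: the geometries are those of B3LYP-D3(BJ)/def2-SVP; a reaction energy is the difference between the separate, relaxed molecules of the two sides. The reaction energy of this step is -25.5 kcal/mol at B3LYP-D3(BJ)/def2-SVP, -28.5 kcal/mol at ωB97M-V/def2-TZVP; the shift is -3.0 kcal/mol. Within the class, over 36 counted steps, the median shift is -4.2 kcal/mol, with eight of ten between -6.9 kcal/mol and -3.0 kcal/mol; this step, one of those counted, lies at the upper end of that span. For a further step in this class, take 4.2 kcal/mol off the value at B3LYP-D3(BJ)/def2-SVP, and the result estimates its reaction energy at ωB97M-V/def2-TZVP, give or take 2.7 kcal/mol (how far the span above reaches from its median); that margin is on the change of level alone. For this step the rule yields -25.5 kcal/mol less 4.2 kcal/mol, that is -29.7 kcal/mol; at ωB97M-V/def2-TZVP the calculation gives -28.5 kcal/mol, 1.2 kcal/mol away, inside the margin.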